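Which bonds have to be made and broken in `O=[C:8]=[CH:9]C(F)(F)F.C1C[CH:5]=[CH:7]O1>>O=[C:8]1[C@H:9](C(F)(F)F)[C@H:7]2OCC[C@@H:5]12`? As drawn, from left to right, this step is a [2+2] cycloaddition of a ketene with an alkene to a cyclobutanone. Two bonds form: C9-C7 and C8-C5. Two others change their order and stay in place: C9-C8 drops to a single bond, and C5-C7 drops to a single bond.

What are you looking at on the left? The ketene is `O=[C:8]=[CH:9]C(F)(F)F`. Read it along the atoms: an oxygen doubly bonded to C8, C8 doubly bonded to C9, and C9 carrying one hydrogen and a trifluoromethyl group. Does C8 carry a hydrogen? No: its two neighbours are that oxygen and C9. The alkene is `[CH:5]1=[CH:7]OCC1`, a five-membered ring of one oxygen and four carbons. Where is its double bond? Between C5 and C7, and each of these two carbons carries one hydrogen. C7 is bonded to the ring oxygen. C5 is bonded to a methylene group, and a second methylene group links that one to the ring oxygen.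

Which end meets which? C9, the carbon with the trifluoromethyl group, bonds to C7, the ring carbon attached to oxygen. C8, the carbon with the exocyclic oxygen, bonds to C5.

And what is new in the product, `O=[C:8]1[C@@H:5]2CCO[C@@H:7]2[C@H:9]1C(F)(F)F`? You now have a four-membered ring of C8, C9, C7 and C5, and it shares the C5-C7 bond with the five-membered ring. C8 is a ketone carbon in that new ring. The drawing gives three stereocentres, at C9, C7 and C5, and each of these carbons carries one hydrogen.

Counted from the separated molecules; in this class two molecules meet at the saddle point; all at B3LYP-D3(BJ)/def2-SVP in the gas phase, the geometries and harmonic frequencies too. The energy that vibrations keep at absolute zero, the zero-point energy, differs between starting point and saddle point: that difference is added. The barrier goes from 9.4 kcal/mol in electronic energy to 11.4 kcal/mol with zero-point energy: by +2.0 kcal/mol. 86 reactions counted for the class: a median correction of +1.4 kcal/mol, four in five between +0.9 kcal/mol and +1.9 kcal/mol. What to try on a further reaction of the class: add 1.4 kcal/mol, allow a margin of 0.5 kcal/mol; at least four cases in five stayed inside that. For this reaction the sum is 10.8 kcal/mol, the computed barrier 11.4 kcal/mol: a gap of 0.6 kcal/mol, outside the margin.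

How often such an estimate holds was counted on some computed cases of the class; for further cases it may hold less often.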